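Let us put the step on the board and read it slowly: `COC[N:6]=[N+:8]=[N-:1].C[C:3](C)=[CH:4]OC(F)(F)F>>COC[N:6]1[N:8]=[N:1][C@H:4](OC(F)(F)F)[C:3]1(C)C`.

The forecaster reasoned that the trifluoromethoxy group on C4 would be only a weak donor, because the trifluoromethyl group should drain electron density from the oxygen.

The step drawn here, read from left to right, is a 1,3-dipolar cycloaddition of an azide to an alkene. Partner A is `COC[N:6]=[N+:8]=[N-:1]`, which bears N1, N6 and N8, and partner B is `C[C:3](C)=[CH:4]OC(F)(F)F`, which bears C3 and C4.

Before we go on with that line of thought, let us read the drawing. In the azide chain N6 carries the methoxymethyl group, N8 stands in the middle and N1 is the terminal atom. In the alkene C3 carries two methyl groups, while C4 carries one hydrogen and the trifluoromethoxy group. The new bonds are N6-C3 and N1-C4. C3-C4 drops to a single bond. N6-N8 drops to a single bond as well. The product holds a five-membered ring of N6, N8, N1, C4 and C3.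

Now back to the forecast and the height of the climb. The forecaster reasoned that a weak donor would leave this alkene only weakly activated. It reasoned that an alkyl azide would be a modest dipole. The forecaster argued that C3 would be a difficult site, since it would have to take on a new bond beside its two methyl groups. The methoxymethyl group on N6 was thought to add to the trouble on that side. All of these features should push the barrier up, and the forecaster judged it accordingly from the complex of the two partners.

On the geometry the forecaster reasoned that N1-C4 would be the more advanced bond. It argued that C4 would be the easier carbon to reach, and that the terminal nitrogen would be the more accessible end of the dipole. N6-C3 should stay longer, with substituents pressing at both of its ends. It pictured both forming bonds as stretched but clearly developing, and it concluded that the transition state would sit midway along the path.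

Now we let the calculation speak, and we start with the height of the climb. The setting, unless another is named: electronic energy, ωB97M-V/def2-TZVP//B3LYP-D3(BJ)/def2-SVP, the gas phase, with a barrier measured from the complex of the two partners. Level after level on the same structures (the saddle point and the minima on both sides, from B3LYP-D3(BJ)/def2-SVP), the barrier in electronic energy above the complex of the two partners in the gas phase reads 23.0 kcal/mol at B3LYP-D3(BJ)/def2-SVP, 26.5 kcal/mol at M06-2X/6-311+G(d,p), 25.4 kcal/mol at M06-2X/6-31G(d), 26.8 kcal/mol at ωB97X-D/6-311+G(d,p) and 26.9 kcal/mol at ωB97M-V/def2-TZVP. The blind forecast of 23.0 kcal/mol for the barrier in electronic energy above the complex of the two partners at ωB97M-V/def2-TZVP//B3LYP-D3(BJ)/def2-SVP in the gas phase lies 3.9 kcal/mol under the calculated value.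

How many stages does the path have? The path has a single stage. And where does the path end? The step closes with a -27.5 kcal/mol reaction energy at ωB97M-V/def2-TZVP//B3LYP-D3(BJ)/def2-SVP in the gas phase, in electronic energy, between the minima at the two ends of the path.

Next we look at the two molecules before they meet, at their frontier orbitals. On the board go the HOMO of partner A at -7.4 eV at B3LYP-D3(BJ)/def2-SVP and the LUMO of partner A at -0.9 eV at B3LYP-D3(BJ)/def2-SVP. Beside them we write the HOMO of partner B at -6.8 eV at B3LYP-D3(BJ)/def2-SVP and the LUMO of partner B at 0.2 eV at B3LYP-D3(BJ)/def2-SVP. The gap from the HOMO of partner B to the LUMO of partner A at B3LYP-D3(BJ)/def2-SVP, 5.8 eV, is smaller than the gap from the HOMO of partner A to the LUMO of partner B at B3LYP-D3(BJ)/def2-SVP, 7.6 eV.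

Now the saddle point, and the two bonds that are forming there. Take the bond from the nitrogen that carries the methoxymethyl group: the optimised structure has an N6-C3 distance of 2.20 Å at the transition state. The forecast of 2.35 Å for N6-C3 is 0.15 Å longer than the calculated value and counts as a hit. At the other end of the azide chain, the saddle point has an N1-C4 distance of 2.13 Å. The forecast of 2.10 Å for N1-C4 is 0.03 Å shorter than the calculated value and counts as a hit. For scale, the finished ring has an N6-C3 distance of 1.48 Å at the product end of the path and an N1-C4 distance of 1.47 Å.

For the next question we need a convention: bond orders are Wiberg bond orders in the IAO basis and charges are IAO charges, at B3LYP-D3(BJ)/def2-SVP. How far have the bonds come at the saddle point? The forming bonds show a bond order of 0.29 for N6-C3 at the transition state and a bond order of 0.35 for N1-C4. The bonds within the two partners show a bond order of 1.48 for C3-C4, a bond order of 1.42 for N6-N8 and a bond order of 2.08 for N8-N1.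

Now the charges on the two ends of one forming bond. On the nitrogen, the path opens with a charge of -0.31 e on N6 at the reactant end of the path and reaches a charge of -0.24 e on N6 at the transition state. On the carbon, the path opens with a charge of 0.02 e on C3 at the reactant end of the path and reaches a charge of 0.07 e on C3 at the transition state. Between the molecules, partner B has given up 0.07 e of charge at the transition state.

Then the progress of the two forming bonds. N6-C3 stands at 31% of its change in bond order at the transition state, and N1-C4 stands at 35% of its change in bond order. The two forming bonds have made 33% of their change in bond order on average, and the saddle point has a synchronicity of 0.93 at the transition state. As for where the saddle point lies on the path, the blind forecast that the transition state would be central does not hold: the saddle point is early.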